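`CC(=O)N(C)c1ccc[n:4][c:2]1[N:6]=[N+:7]=[N-:1]`

A: Take the pyridine ring of the reactant. C2 carries the azide group through N6, and the ring nitrogen N4 is bonded directly to C2. The ring carbon on the other side of C2 bears an amide nitrogen, which holds a methyl group and an acetyl group.

B: Then N4 and the terminal azide nitrogen N1 stand at the two ends of a chain: N4, C2, N6, N7, N1. Draw the step out for me.

A: As drawn, the step is `CC(=O)N(C)c1ccc[n:4][c:2]1[N:6]=[N+:7]=[N-:1]>>CC(=O)N(C)c1ccc[n:4]2[c:2]1[n:6][n:7][n:1]2`. The step drawn here, read from left to right, is an azide-tetrazole ring closure.

B: What must happen to the drawing?

A: N4-N1 is the new bond, and it joins the two ends of that chain. The product carries a new five-membered ring that shares one edge with the pyridine ring. The amide group is drawn the same way on both sides.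

B: Where do the structures behind the energies come from?

A: The saddle point and the minima on both sides were optimised at B3LYP-D3(BJ)/def2-SVP. Every other level is a single point on those geometries.

B: Then two things are open. How far does the barrier differ from level to level? And which sign does the reaction energy carry at each level?

A: We need a convention for both. The level is B3LYP-D3(BJ)/def2-SVP in the gas phase and the energies are given in electronic energy, unless something else is named; a barrier is counted from the reactant at its lowest located minimum.

B: Begin with the shifts, one level at a time.

A: In the calculation, going from B3LYP-D3(BJ)/def2-SVP to B3LYP/6-31G(d)//B3LYP-D3(BJ)/def2-SVP, in electronic energy in the gas phase, lowers the barrier, counted from the reactant at its lowest located minimum, by 2.4 kcal/mol.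

B: And the next one, which is a different name altogether?

A: Next, going from B3LYP-D3(BJ)/def2-SVP to PBE0-D3(BJ)/def2-SVP//B3LYP-D3(BJ)/def2-SVP, in electronic energy in the gas phase, moves the barrier, counted from the reactant at its lowest located minimum, by 0.5 kcal/mol, which counts as about the same.

B: Now the barriers themselves, in the same order.

A: Computed on the one set of optimised structures, the barrier in electronic energy above the reactant at its lowest located minimum in the gas phase, always with the saddle point and the minima on both sides as optimised at B3LYP-D3(BJ)/def2-SVP, comes to 21.1 kcal/mol at B3LYP-D3(BJ)/def2-SVP, 18.8 kcal/mol at B3LYP/6-31G(d), 21.6 kcal/mol at PBE0-D3(BJ)/def2-SVP and 22.2 kcal/mol at ωB97X-D/6-311+G(d,p).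

B: Now the second question. The open azide stands on the left and the closed ring on the right. What separates the two sides at each level, starting from the level of the optimisation?

A: The calculation has a 1.1 kcal/mol reaction energy in electronic energy between the separate, relaxed molecules of the two sides at B3LYP-D3(BJ)/def2-SVP in the gas phase. Beside it stands a -2.1 kcal/mol reaction energy in electronic energy between the separate, relaxed molecules of the two sides at B3LYP/6-31G(d)//B3LYP-D3(BJ)/def2-SVP in the gas phase. Next comes a -3.1 kcal/mol reaction energy in electronic energy between the separate, relaxed molecules of the two sides at PBE0-D3(BJ)/def2-SVP//B3LYP-D3(BJ)/def2-SVP in the gas phase. Closing the row is a -2.6 kcal/mol reaction energy in electronic energy between the separate, relaxed molecules of the two sides at ωB97X-D/6-311+G(d,p)//B3LYP-D3(BJ)/def2-SVP in the gas phase.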